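`CC[C:9]#[N+:6][O-:3].C1[CH:2]=[CH:1]1`

An ethyl group sits on C9, the carbon end of the three-atom chain C9, N6, O3 in `CC[C:9]#[N+:6][O-:3]`. N6 stands in the middle of that chain with a formal positive charge, and O3, at the other end, bears a formal negative charge and carries no further group. The partner, `C1[CH:2]=[CH:1]1`, is a ring of three carbon atoms. C1 and C2 are its two alkene carbons; each bears one hydrogen, and each is bonded to the ring's methylene group, the one group next to these two atoms. The ethyl group and the methylene group are the sole carbon groups beside the reacting atoms, and neither carries a further substituent.

The whole change is written `CC[C:9]#[N+:6][O-:3].C1[CH:2]=[CH:1]1>>CC[C:9]1=[N:6][O:3][C@H:1]2C[C@@H:2]12`. Two bonds form: C9-C2 joins the carbon end of the chain to one alkene carbon, and O3-C1 joins the oxygen end to the other. The triple bond C9-N6 becomes a double bond, and C2-C1 drops to a single bond. As drawn, no bond breaks.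

The product, `CC[C:9]1=[N:6][O:3][C@H:1]2C[C@@H:2]12`, holds a ring of five atoms, in the sequence C9, N6, O3, C1, C2. This ring shares the atoms C1 and C2 with the ring of three carbon atoms, so the product is bicyclic. The ethyl group stays on C9, which is now a ring atom bonded to the ethyl group, N6 and C2. O3 now stands between N6 and C1. The methylene group remains the bridge between C1 and C2, each of which keeps its hydrogen. The product carries no formal charges.

As drawn, this reaction is a 1,3-dipolar cycloaddition of a nitrile oxide to an alkene; a card of that class is counted over 54 such reactions that we have computed ourselves, each with a path that joins its two ends; all of them pair a nitrile oxide with a cyclopropene. At ωB97M-V/def2-TZVP//B3LYP-D3(BJ)/def2-SVP in the gas phase, all energies are electronic; a barrier counts from the separated molecules. From 8.6 kcal/mol to 12.7 kcal/mol run the middle eight tenths of the card's barriers; the median of all is 9.7 kcal/mol. With each member left out in turn, the median of the others misses its barrier by 1.4 kcal/mol on the mean and comes within two kcal/mol for 70% of them. Left out in its turn, this reaction is given 9.7 kcal/mol. Computed for this reaction itself, the barrier is 9.8 kcal/mol. Among the card's barriers this one lies inside the span that holds eight of ten. The estimate is 0.1 kcal/mol too low; this miss is smaller than the card's mean error, 1.4 kcal/mol. At the saddle point, C9-C2 measures 2.26 Å to 2.31 Å in eight of ten of the card's reactions, 2.28 Å by the card's estimate and 2.27 Å in the calculation; O3-C1 measures 2.35 Å to 2.52 Å in eight of ten of the card's reactions, 2.43 Å by the card's estimate and 2.42 Å in the calculation. The saddle point is early, judged by how far the bond changes have come.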